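`O=[C:5]([CH:1]=[N+:8]=[N-:2])[CH2:4]Cc1ccccc1`

C1 carries the diazo group, with N8 bonded to it and N2 at its end, and C1 sits next to the carbonyl carbon C5. C5 bears the oxygen and the methylene carbon C4, and a second methylene links C4 to the phenyl ring. The step as drawn is `O=[C:5]([CH:1]=[N+:8]=[N-:2])[CH2:4]Cc1ccccc1>>[N:2]#[N:8].O=[C:5]=[CH:1][CH2:4]Cc1ccccc1`. The step drawn here, read from left to right, is a Wolff rearrangement.

What do the two sides demand? C4-C1 forms, C4-C5 breaks and C1-N8 breaks. C5-C1 rises to a double bond, N8-N2 rises to a triple bond, and N8 leaves with N2 as a molecule of nitrogen. C4 has thus moved from C5 to C1, and the diazo carbon has lost its nitrogen.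

That much the drawing settles. How high is the saddle point between these two sides? And when somebody quotes "the barrier", what has been counted: which kind of energy, and from which zero? How far does the figure move from one kind of energy to the next?

A number is worth nothing until its terms are stated: the level is ωB97M-V/def2-TZVP//B3LYP-D3(BJ)/def2-SVP in the gas phase and the energies are given in electronic energy, unless something else is named; a barrier is counted from the reactant at its lowest located minimum. On that footing the step faces a barrier of 35.2 kcal/mol in electronic energy above the reactant at its lowest located minimum at ωB97M-V/def2-TZVP//B3LYP-D3(BJ)/def2-SVP in the gas phase.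

A sceptic asks next what the vibrations do to this figure. Counting them in, the step has a barrier of 31.7 kcal/mol in electronic energy with zero-point energy above the reactant at its lowest located minimum at ωB97M-V/def2-TZVP//B3LYP-D3(BJ)/def2-SVP in the gas phase. What stands in the place of this number once enthalpy is the quantity? The step shows a barrier of 32.2 kcal/mol in enthalpy above the reactant at its lowest located minimum at ωB97M-V/def2-TZVP//B3LYP-D3(BJ)/def2-SVP in the gas phase. And what of free energy, with every vibration treated as harmonic? Here the calculation places a barrier of 31.6 kcal/mol in free energy (harmonic, 1 atm) above the reactant at its lowest located minimum at ωB97M-V/def2-TZVP//B3LYP-D3(BJ)/def2-SVP in the gas phase.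

The softest vibrations invite a further question. The treatment of low modes after Grimme sets each vibration's entropy between that of a harmonic oscillator and that of a free rotor, closer to the rotor the softer the vibration, and keeps zero-point energy and enthalpy harmonic. What number does the step carry under that treatment? It carries a barrier of 31.4 kcal/mol in free energy (low modes after Grimme, 1 atm) above the reactant at its lowest located minimum at ωB97M-V/def2-TZVP//B3LYP-D3(BJ)/def2-SVP in the gas phase.

One setting remains open, the standard state. For the harmonic free energy the step has a barrier of 31.6 kcal/mol in free energy (harmonic, 1 M) above the reactant at its lowest located minimum at ωB97M-V/def2-TZVP//B3LYP-D3(BJ)/def2-SVP in the gas phase. With the low modes after Grimme, the counterpart is a barrier of 31.4 kcal/mol in free energy (low modes after Grimme, 1 M) above the reactant at its lowest located minimum at ωB97M-V/def2-TZVP//B3LYP-D3(BJ)/def2-SVP in the gas phase.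

Where does the step lead, once the saddle point is crossed? The path shows a reaction energy in electronic energy between the minima at the two ends of the path at B3LYP-D3(BJ)/def2-SVP in the gas phase that comes to -23.9 kcal/mol. The step has a reaction energy in electronic energy between the minima at the two ends of the path at ωB97M-V/def2-TZVP//B3LYP-D3(BJ)/def2-SVP in the gas phase that comes to -33.6 kcal/mol.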